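Let us begin at the reactant end of the path, where every bond is still as drawn on the left of this scheme: `C[C:6](C)=[N+:2](Cc1ccccc1)[BH3-:5]>>C[CH:6](C)[N:2](Cc1ccccc1)[BH2:5]`. As drawn, from left to right, this step is a hydride shift from boron to carbon in the Lewis adduct of a borane and an imine. The step starts from the Lewis adduct of the borane and the imine, and the B-N bond stays; this calculation treats that adduct alone, in the gas phase.

Take the left side atom by atom. N2 carries a benzyl group, a double bond to C6 and a single bond to B5, and you can give it a formal plus charge. C6 carries two methyl groups besides N2. B5 holds three hydrogens, one of them named H5, and it bears the formal minus charge.

Now read the right side in the same way. The former H5 is bonded to C6, so C6 has four single bonds: two to methyl groups, one to N2 and one to the former H5. B5 keeps two hydrogens and its bond to N2, and neither N2 nor B5 shows a formal charge on this side. The benzyl group is the same in both drawings.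

Compare the two sides and you have the list of changes. H5-C6 forms. B5-H5 breaks. C6-N2 drops to a single bond. The B5-N2 bond is drawn single on both sides. So H5 has changed partner from B5 to C6. You can read all of this from the drawing alone, with nothing computed yet. Keep your eye on H5, C6, B5 and N2 from here on.

Two conventions come next. Unless something else is named, an energy here is an electronic energy at B3LYP-D3(BJ)/def2-SVP in the gas phase, and a barrier is counted from the minimum at the reactant end of the path. Charges are IAO charges and bond orders are Wiberg bond orders in the IAO basis. The path has a single stage.

Now walk along it with me. Where does the transition state lie? The transition state lies at 20% of the stretch of the path in which the bonds change. How high is that point? The climb comes out as a 26.8 kcal/mol barrier in electronic energy above the minimum at the reactant end of the path at B3LYP-D3(BJ)/def2-SVP in the gas phase. Next to it stands a 24.9 kcal/mol barrier in electronic energy above the minimum at the reactant end of the path at ωB97M-V/def2-TZVP//B3LYP-D3(BJ)/def2-SVP in the gas phase. How far have the bond changes come there? Judged by how far the bond changes have come at the transition state, 17% on average (under 40% early, over 60% late), the transition state is early; the per cent of the stretch says where it lies on the way, which is another measure.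

Now look at H5 and its two neighbours, C6 and B5: at 20% of the stretch of the path in which the bonds change the electronic energy at B3LYP-D3(BJ)/def2-SVP in the gas phase is 26.8 kcal/mol above the minimum at the reactant end of the path, with H5-C6 at 1.89 Å (bond order 0.12), B5-H5 at 1.26 Å (0.78). What has become of H5-C6 and B5-H5 at a second point on the path? At 76% of the stretch of the path in which the bonds change the electronic energy at B3LYP-D3(BJ)/def2-SVP in the gas phase is 12.0 kcal/mol above the minimum at the reactant end of the path, with H5-C6 at 1.14 Å (bond order 0.78), B5-H5 at 1.74 Å (0.12). The point at 76% of that stretch is not the path's end: its energy stands 35.1 kcal/mol above the minimum at the product end of the path. The calculation finds a -23.1 kcal/mol reaction energy in electronic energy between the minima at the two ends of the path at B3LYP-D3(BJ)/def2-SVP in the gas phase.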